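Start with the groups around the reacting atoms, read off the drawing of this step: `C[C:4]1=[C:8](C)C[N:7](N)[C:2]1=[O:1]>>C[C:4](=[C:2]=[O:1])[C:8]1(C)C[N:7]1N`. By its class are meant the steps of two public data sets, computed anew, that share its pattern of bonds formed, broken and changed in order between the same elements.

The reactant `C[C:8]1=[C:4](C)[C:2](=[O:1])[N:7](N)C1` is a five-membered lactam whose ring consists of C2, C4, C8, N7 and one methylene carbon. C4 and C8 are the two ends of the ring's carbon-carbon double bond, and each carries a methyl group. C4 is bonded on its other side to the carbonyl carbon C2, which holds O1 as its carbonyl oxygen. C8 is bonded on its other side to the ring methylene, and that methylene is bonded to N7. N7 is the amide nitrogen: its three bonds go to C2, to the ring methylene and to an amino group. N7 and C8 are linked through the methylene and have no direct bond in the reactant. None of C2, C4 and C8 carries a hydrogen.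

In this step one bond forms and one breaks. N7-C8 forms, joining the amide nitrogen to the methyl-bearing carbon of the double bond. N7-C2 breaks, and this opens the lactam at its amide bond. C4-C8 drops to a single bond, and C2-C4 rises to a double bond. No hydrogen moves and no atom leaves. At the saddle point N7, C8, C4 and C2 form a ring of four atoms, and O1 lies outside it.

The product `C[C:4](=[C:2]=[O:1])[C:8]1(C)C[N:7]1N` has two new features: a three-membered aziridine ring of N7, C8 and the methylene carbon, and a ketene unit running through C4, C2 and O1. N7 now bears the amino group and the two ring carbons, C8 bears its methyl group and C4, and C4 keeps its methyl group.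

On geometries from B3LYP-D3(BJ)/def2-SVP throughout: electronic energies in the gas phase, with barriers from the minimum at the reactant end of the path. At M06-2X/def2-TZVP this step's barrier is 82.7 kcal/mol, at ωB97M-V/def2-TZVP 82.5 kcal/mol: a move by -0.2 kcal/mol. For that change the class's median is -1.5 kcal/mol over 181 steps computed alike; eight of ten lie between -2.2 kcal/mol and -0.9 kcal/mol; this step lies over the upper end of that span. For a next step of this class computed alike: add the class's median to the barrier at M06-2X/def2-TZVP and allow for 0.7 kcal/mol: in eight of ten or more of these steps the sum lay that near the barrier at ωB97M-V/def2-TZVP. This step's own sum, 81.2 kcal/mol, misses its barrier at ωB97M-V/def2-TZVP by 1.3 kcal/mol: more than the allowance; without the median added the miss is 0.2 kcal/mol; this step is one of the 181 steps counted.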